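The rings first, as the way into your question about how this amide flips. A benzimidazole carries a pyridine on the imidazole carbon between its nitrogens, and its benzene half is joined through an ether oxygen to a phenyl ring with an ethylsulfonyl group opposite that oxygen. The whole drawing is `c1ccc(-c2[nH]c3c(cc([c:7]([cH:1]3)[CH2:3][N:5]([CH2:6]C)[C:4](=[O:2])C)Oc3ccc(cc3)S(=O)(CC)=O)n2)nc1`. The origin of geometries and energies is OrbMol v2 (a neural network potential). Now find the amide. On the benzene half of the benzimidazole, beside the carbon holding the ether oxygen, stands ring carbon C7, with the ring carbon C1 and its hydrogen as a neighbour. C7 bears a methylene, C3, and C3 leads to N5. That nitrogen also holds an ethyl group through C6 and an acetyl group through C4, whose oxygen is O2 and whose other partner is a methyl group. What happens here is a turn around the bond from carbon to nitrogen of a tertiary amide. The drawing leaves several questions open. Which of C3 and C6 faces O2 at each end? How far does C4-N5 stretch on the way, and does N5 keep its shape? Does the arm leading to the ring system stay still while the acetyl group turns? What does the passage cost?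

Take the ends first. In the starting form C3 stands on the side of O2, and in the final form C6 does. In the starting form the torsion angle O2-C4-N5-C6 is about -175°, at the top of the barrier 58°, in the final form about -5°, and the torsion angle O2-C4-N5-C3 runs from about 0° through -71° at the top of the barrier to about -175°. At the top of the barrier C3 and C6 straddle the carbonyl plane and lean toward O2.

Now look at the bond itself. At the top of the barrier C4-N5 reads 1.44 Å; it is 1.36 Å in the starting form and 1.36 Å in the final form. C4-O2 is 1.22 Å in the starting form, 1.21 Å at the top of the barrier and 1.22 Å in the final form. The total of the bond angles around N5 goes from 360° in the starting form to about 340° at the top of the barrier and to 359° in the final form.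

Then follow the arm out to the ring. N5-C3 turns as well on the way, and in the starting form the torsion angle C6-N5-C3-C7 is about 85°, at the top of the barrier 169°, in the final form about 120°. The group joined through C3-C7 turns as well, and at the top of the barrier the dihedral angle N5-C3-C7-C1 comes to 104°; it is about 85° in the starting form and about 125° in the final form.

Last comes the energy. Barriers start from the starting minimum, in gas-phase electronic energy, where nothing else is named. The passage costs a barrier of 17.9 kcal/mol in electronic energy. The barrier is that of one initial conformer. From the same profile we also read a return barrier of 14.8 kcal/mol in electronic energy. The step ends 3.1 kcal/mol above its start in electronic energy. Thermal corrections give a free energy barrier of 17.1 kcal/mol at 298 K (low modes after Grimme), and in free energy at 298 K, the end minus the start is 2.7 kcal/mol. The potential was fitted to ωB97M-V with def2-TZVPD. Keep one limit of this walk in mind. Only one of the two ways over the top was followed.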